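A: Look at the reactant `C[N:8](C)[CH:3](C)[NH:5][CH2:1]C` as drawn. C3 carries a methyl group, one hydrogen and two nitrogens: the dimethylamino nitrogen N8 and the secondary amine nitrogen N5. On the other side of N5 sits C1, the methylene carbon of an ethyl group, and H1 is one of its hydrogens.

B: And the products?

A: They are `C/[CH:1]=[NH+:5]\[CH-:3]C` and `C[NH:8]C`. N8 leaves C3 and takes H1 along. C3-N8 breaks, C1-H1 breaks, N8-H1 forms. What stays is the chain C1, N5, C3, drawn with a positive formal charge on N5 and a negative one on C3.

B: Which atoms take part at the saddle point?

A: C1, H1, N8, C3 and N5; there the reacting atoms form a ring of five atoms.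

B: A barrier is a barrier at some level. How is it counted here?

A: As the convention, barriers are counted from the minimum at the reactant end of the path; unless something else is named they are given in electronic energy, in the gas phase, at B3LYP-D3(BJ)/def2-SVP. The saddle point and the minima on both sides were optimised at that level; the other levels are single points on those structures.

B: Then the open questions are these. What does each other level do to the barrier, and how high does it stand at each? Start with the same basis set, dispersion term left out.

A: Set against B3LYP-D3(BJ)/def2-SVP, B3LYP/def2-SVP//B3LYP-D3(BJ)/def2-SVP moves the barrier, counted from the minimum at the reactant end of the path, by 0.5 kcal/mol, which counts as about the same, both in electronic energy in the gas phase.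

B: Next, the two levels with the other basis set.

A: Set against B3LYP-D3(BJ)/def2-SVP, M06-2X/def2-TZVP//B3LYP-D3(BJ)/def2-SVP raises the barrier, counted from the minimum at the reactant end of the path, by 7.1 kcal/mol, both in electronic energy in the gas phase.

B: And the remaining one?

A: Set against B3LYP-D3(BJ)/def2-SVP, ωB97M-V/def2-TZVP//B3LYP-D3(BJ)/def2-SVP raises the barrier, counted from the minimum at the reactant end of the path, by 7.0 kcal/mol, both in electronic energy in the gas phase.

B: Now the barriers themselves, in that order of levels.

A: The barrier in electronic energy above the minimum at the reactant end of the path in the gas phase, always with the saddle point and the minima on both sides as optimised at B3LYP-D3(BJ)/def2-SVP, comes to 64.8 kcal/mol at B3LYP-D3(BJ)/def2-SVP, 65.3 kcal/mol at B3LYP/def2-SVP, 71.9 kcal/mol at M06-2X/def2-TZVP and 71.8 kcal/mol at ωB97M-V/def2-TZVP.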